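Exam question: which bonds change when the four-membered ring in this reaction opens, how does the energy run along the path, and how high is the barrier? The reaction as drawn is `C[Si](C)(C)[C@@H:8]1[C:4](=O)[CH:3]=[C:1]1Cl>>C[Si](C)(C)/[CH:8]=[C:1](/Cl)[CH:3]=[C:4]=O`.

The reactant is a ring of four carbon atoms. C8 carries the trimethylsilyl group and one hydrogen. Its neighbour C1 carries the chlorine atom and is drawn with a double bond to C3. C3 carries one hydrogen, and C4 carries the carbonyl oxygen, so the ring closes through the single bond that joins C4 to C8. Each of the two ring carbons at that bond has a substituent of its own: silicon on C8 and oxygen on C4.

Comparing the two drawings gives the bonds that change. C4-C8 breaks, and the ring is gone. C1-C8 rises to a double bond. C4-C3 rises to a double bond, and C4 then stands at the centre of a cumulated chain of C3, C4 and oxygen. C3-C1 drops to a single bond. On both sides of the arrow the silyl group is on C8 and the chlorine is on C1. As drawn, from left to right, this step is an electrocyclic ring opening of a cyclobutenone to a vinylketene.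

From the structures one would expect help from the substituents. The forecaster pictured the two ring ends twisting in the same sense in one motion. It reasoned, mistakenly, that the silyl group should swing outward during this motion; the drawn product, with silicon cis to C3, requires the group to swing inward. The forecaster argued that this group would mix with the growing pi system and would stabilise the opening structure better than the closed ring. The chlorine on C1 was thought to have a small and slightly helpful net effect. The forecaster reasoned that the carbonyl group should help too, since the ketene end would gain a stabilising cumulated system. It also reasoned that the developing negative character at C3 should spread onto oxygen. On these counts the barrier should fall somewhat below that of the unsubstituted ring ketone.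

The forecaster reasoned that trading a carbonyl for a ketene should leave the overall energy change small, and that the transition state should therefore stand near the middle of the motion. Bond breaking and the reorganisation of the pi bonds should be coupled in a single pericyclic motion. The forecaster concluded that no intermediate should appear, and that the path should run in one stage through one transition state.

Now the path. Unless something else is named, an energy here is an electronic energy at B3LYP-D3(BJ)/def2-SVP in the gas phase, and a barrier is counted from the minimum at the reactant end of the path. Charges are IAO charges and bond orders are Wiberg bond orders in the IAO basis. The pair of atoms to watch is C4 and C8, the two ends of the bond that breaks. At 5% of the stretch of the path in which the bonds change the electronic energy at B3LYP-D3(BJ)/def2-SVP in the gas phase is 7.8 kcal/mol above the minimum at the reactant end of the path, with C4-C8 at 1.67 Å (bond order 0.84).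

The next thing to locate is the top of the climb. Where along the stretch does it stand? The transition state lies at 54% of the stretch of the path in which the bonds change. For the bond between the two watched atoms, C4-C8 is half changed at 47% of that stretch. The blind forecast that the transition state would be central holds: judged by how far the bond changes have come, the transition state is central.

How high is that transition state? The calculation gives a barrier of 20.3 kcal/mol in electronic energy above the minimum at the reactant end of the path at B3LYP-D3(BJ)/def2-SVP in the gas phase. Beside it stands a barrier of 22.8 kcal/mol in electronic energy above the minimum at the reactant end of the path at ωB97M-V/def2-TZVP//B3LYP-D3(BJ)/def2-SVP in the gas phase. On the height of the climb, the blind forecast of 26.0 kcal/mol for the barrier in electronic energy above the minimum at the reactant end of the path at B3LYP-D3(BJ)/def2-SVP in the gas phase lies 5.7 kcal/mol over the calculated value. As for the shape of the profile, the blind forecast that the path would run in one stage holds: the path has a single stage.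

Past the transition state, the question is what remains of the bond between C4 and C8 and where the energy stands. At 75% of the stretch of the path in which the bonds change the electronic energy at B3LYP-D3(BJ)/def2-SVP in the gas phase is 17.3 kcal/mol above the minimum at the reactant end of the path, with C4-C8 at 2.35 Å (bond order 0.21). At 75% of that stretch the path is not yet at its end: the energy there lies 17.7 kcal/mol above the minimum at the product end of the path. The step has a reaction energy in electronic energy between the minima at the two ends of the path at B3LYP-D3(BJ)/def2-SVP in the gas phase that comes to -0.4 kcal/mol.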